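On the left of `C[N:8]1[C:4](=[O:6])[C:2](=[O:7])[CH:9]=[C:3]1c1ccc(Br)cc1>>C/[N:8]=[C:3](\c1ccc(Br)cc1)[CH:9]=[C:2]=[O:7].[C-:4]#[O+:6]`, a methyl group sits on N8, a para-bromophenyl group sits on C3, and a single hydrogen sits on C9. As drawn, from left to right, this step is a loss of carbon monoxide from a pyrrole-2,3-dione to an imidoylketene. The starting molecule is a five-membered ring of N8, C4, C2, C9 and C3. Within that ring, C4 and C2 are neighbouring carbonyl carbons, C4 bearing O6 and C2 bearing O7. C4 is also bonded to N8, so the carbonyl at C4 is an amide carbonyl, while C2 has C9 as its other ring neighbour. C9 and C3 share the one double bond of the ring, and N8 is attached directly to C3, an alkene carbon. N8 has three carbon neighbours, the methyl carbon, C4 and C3, and carries no hydrogen. None of the bonds that change lies in the bromophenyl ring or the methyl group, or joins C9 to its hydrogen.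

Two bonds break, and both are at C4: N8-C4 breaks and C4-C2 breaks. That removes C4 from the ring with O6 still attached, and the ring is open. On the right, C4 and O6 stand as carbon monoxide, with a triple bond between the two atoms. In the open chain that remains, N8-C3 rises to a double bond, giving an imine nitrogen that carries the methyl group. C2-C9 rises to a double bond, and with O7 on C2 this is the ketene end of the chain. C9-C3 drops to a single bond, which links the imine carbon, still bearing the bromophenyl group, to the ketene carbon C9, still bearing its hydrogen.

B3LYP-D3(BJ)/def2-SVP, gas phase, for energies, geometries and harmonic frequencies alike; in this class one molecule passes through the saddle point, and both barriers count from the reactant at its lowest located minimum. The energy that vibrations keep at absolute zero, the zero-point energy, differs between starting point and saddle point: that difference is added. A correction of -3.5 kcal/mol leads from 45.2 kcal/mol in electronic energy to 41.7 kcal/mol with zero-point energy. 176 reactions counted for the class: a median correction of -3.5 kcal/mol, four in five between -3.7 kcal/mol and -3.2 kcal/mol. A margin of 0.3 kcal/mol around the electronic barrier less 3.5 kcal/mol took in at least four in five of these reactions: keep it for a further reaction. For this reaction the median correction gives 41.7 kcal/mol, the computed barrier 41.7 kcal/mol: a gap of 0.0 kcal/mol, inside the margin.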